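Let us start with what the drawing gives us. The reactant `C[C:4]1=[CH:3][C:5](=O)[C@@H:2]1C1CCC1` holds a four-membered ring of C2, C4, C3 and C5. C5 carries the carbonyl oxygen, C4 carries a methyl group, and C3 carries one hydrogen. We see the double bond of the ring drawn between C3 and C4. C2 is the stereocentre, bonded to both C4 and C5, and it bears a hydrogen and a cyclobutyl group.

Now we write down what has to change. C5-C2 breaks, and C5 becomes the terminal carbon of a ketene chain. C5-C3 rises to a double bond, C4-C2 rises to a double bond, and C3-C4 drops to a single bond. These changes are the same on both branches of our fork, so we tell the branches apart by the name of the alkene they make. One is the Z-alkene path, `C[C:4]1=[CH:3][C:5](=O)[C@@H:2]1C1CCC1>>C/[C:4]([CH:3]=[C:5]=O)=[CH:2]/C1CCC1`. The other is the E-alkene path, `C[C:4]1=[CH:3][C:5](=O)[C@@H:2]1C1CCC1>>C/[C:4]([CH:3]=[C:5]=O)=[CH:2]\C1CCC1`.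

What would one say from the structures alone? The forecaster pictured the two paths as differing only in the sense of rotation at C2. It reasoned that the cyclobutyl group would turn outward on the E-alkene path and inward on the Z-alkene path. The forecaster thought that the inward turn would push a large ring against C3 and the forming ketene. The forecaster argued that a plain alkyl group should also prefer the outward turn, since its filled carbon-carbon sigma framework would otherwise mix destructively with the breaking bond. The forecaster expected that both effects would point the same way. The forecaster judged that the E-alkene path would have the lower barrier, and it reasoned that the two effects combined would open a definite gap.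

Energies are given in electronic energy at ωB97M-V/def2-TZVP//B3LYP-D3(BJ)/def2-SVP in the gas phase, unless something else is named, and a barrier is counted from the reactant at its lowest located minimum. On direction, the blind forecast that the E-alkene path would have the lower barrier holds: the barrier in electronic energy above the reactant at its lowest located minimum at ωB97M-V/def2-TZVP//B3LYP-D3(BJ)/def2-SVP in the gas phase on the Z-alkene path, 31.9 kcal/mol, is higher than that on the E-alkene path, 29.1 kcal/mol. The blind forecast of 6.0 kcal/mol for the gap by which the E-alkene path would lie below the other, both barriers taken in electronic energy above the reactant at its lowest located minimum at ωB97M-V/def2-TZVP//B3LYP-D3(BJ)/def2-SVP in the gas phase, came out 3.2 kcal/mol too large.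

Let us write the gap on the board directly: the barrier in electronic energy above the reactant at its lowest located minimum at ωB97M-V/def2-TZVP//B3LYP-D3(BJ)/def2-SVP in the gas phase of the Z-alkene path lies 2.8 kcal/mol above that of the E-alkene path. For the board, then, the E-alkene path is favoured over the Z-alkene path, of the paths computed.

What do we find when we set the two transition states side by side? We need a yardstick for bonds, and here bond orders are Wiberg bond orders in the IAO basis, at B3LYP-D3(BJ)/def2-SVP. Turning to the breaking bond, C5-C2 at the E-alkene transition state, 2.11 Å, and that bond at the Z-alkene transition state, 2.12 Å, are about the same. For the place of the saddle point on each path, the transition state is central in both paths.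

Now the products, set against the reactant: the reaction energy in electronic energy between the separate, relaxed molecules of the two sides at ωB97M-V/def2-TZVP//B3LYP-D3(BJ)/def2-SVP in the gas phase on the E-alkene path, 1.7 kcal/mol, and that on the Z-alkene path, 1.8 kcal/mol, are about the same.

We close the board with the barriers from the geometry calculation itself: the barrier in electronic energy above the reactant at its lowest located minimum at B3LYP-D3(BJ)/def2-SVP in the gas phase on the E-alkene path, 26.3 kcal/mol, is lower than that on the Z-alkene path, 29.4 kcal/mol.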